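I begin where the forecaster began, with the structures alone. The reactant is `CC(=O)NN=C(C)C`, the product `CC1(C)OC2(C)NN12`. With labels the step reads `C[C:6](N[N:9]=[C:2](C)C)=[O:3]>>C[C:6]12N[N:9]1[C:2](C)(C)[O:3]2`.

I read the drawing. C6 is the carbonyl carbon and O3 its oxygen. C2 is the imine carbon with two methyl groups, and N9 is the imine nitrogen. One nitrogen bearing hydrogen stands between C6 and N9. Two new bonds are needed. C6-N9 forms. C2-O3 forms. In the drawn product C6-O3 drops to a single bond, and C2-N9 drops to a single bond. The four reacting atoms make a ring of four. C6, N9 and the nitrogen between them make a ring of three. The two rings share one edge, so the product is a fused bicycle.

Now the forecaster's reasoning. The forecaster thought of two double bonds adding to each other within one molecule. It reasoned that both small rings would cost energy. It reasoned that two double bonds and the amide conjugation would be given up for two single bonds. The forecaster expected the product to lie well above the reactant. The forecaster inferred that the transition state should therefore come late and look like the bicycle. It reasoned that the methyl groups would do nothing to ease the closure. It expected the nitrogen between C6 and N9 to pay a price on entering the ring of three. The forecaster argued that such a closure would get no help from orbital symmetry, so the barrier should exceed the usual pericyclic values. From a late position the forecaster expected both new bonds to be short already at the saddle point. It guessed that the carbon-nitrogen contact would be the tighter of the two, since it thought nitrogen the better nucleophile toward a carbonyl carbon.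

That is the forecast. I turn to the calculation, geometry before energy. The saddle point has a single imaginary frequency of 685i cm-1, and its distances are 1.57 Å for C6-N9 and 2.07 Å for C2-O3 at the transition state. For reference, the bicycle has C6-N9 measuring 1.47 Å at the product end of the path and C2-O3 measuring 1.45 Å.

How far has each bond come? A word on the measures: the bond orders are of Wiberg's kind, in the IAO basis and the charges are IAO charges, at B3LYP-D3(BJ)/def2-SVP. By that count C6-N9 has covered 74% of the way to its product bond order at the transition state, and C2-O3 has covered 35% of the way to its product bond order. The calculation finds that on average the two forming bonds stand at 55% of their change in bond order. The two old double bonds show a bond order of 1.25 for C6-O3 and a bond order of 1.27 for C2-N9. What moves in the imaginary mode? There, of the stretching of the two forming bonds in the imaginary mode, C2-O3 makes up 76%.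

I look at the charges on the pair still apart. At the start the calculation gives O3 with a charge of -0.47 e at the reactant end of the path and C2 with a charge of 0.14 e. At the saddle point it gives O3 with a charge of -0.60 e at the transition state and C2 with a charge of 0.33 e.

Now the energies. The convention: barriers are counted from the minimum at the reactant end of the path; unless something else is named they are given in electronic energy, in the gas phase, at ωB97M-V/def2-TZVP//B3LYP-D3(BJ)/def2-SVP. The calculation gives a reaction energy of 45.4 kcal/mol in electronic energy between the minima at the two ends of the path at ωB97M-V/def2-TZVP//B3LYP-D3(BJ)/def2-SVP in the gas phase. For the climb, the same saddle point gives a barrier in electronic energy above the minimum at the reactant end of the path in the gas phase of 82.3 kcal/mol at B3LYP-D3(BJ)/def2-SVP, 78.4 kcal/mol at M06-2X/def2-TZVP and 75.7 kcal/mol at ωB97M-V/def2-TZVP.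

Now guess by guess. On the height: the blind forecast of 62.0 kcal/mol for the barrier in electronic energy above the minimum at the reactant end of the path at ωB97M-V/def2-TZVP//B3LYP-D3(BJ)/def2-SVP in the gas phase came out 13.7 kcal/mol too low. On where the saddle point stands: the blind forecast that the transition state would be late does not hold: this is a central transition state. On the carbon-nitrogen distance: the blind forecast of 1.70 Å for C6-N9 at the transition state came out 0.13 Å too long, which counts as a hit. On the carbon-oxygen distance: the forecast of 1.75 Å for C2-O3 came out 0.32 Å too short.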